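`CO/[CH:5]=[CH:2]/[CH:4]=[CH2:8].C[C:7](c1ccco1)=[S:1]`

If the 2-furyl group on C7 is swapped for a cyclopropyl group, what happens to this cycloaddition?

One group is changed, and nothing else: C7 carries a 2-furyl group in `CC(=S)c1ccco1` and a cyclopropyl group in `CC(=S)C1CC1`. Both partners meet the same diene, `C=C/C=C/OC`. The 2-furyl case, as drawn, is `CO/[CH:5]=[CH:2]/[CH:4]=[CH2:8].C[C:7](c1ccco1)=[S:1]>>CO[C@@H:5]1[CH:2]=[CH:4][CH2:8][C@:7](C)(c2ccco2)[S:1]1`. Two bonds form, C8-C7 and C5-S1, and a six-membered ring closes. Inside that ring, C4-C2 rises to a double bond, while C8-C4 and C2-C5 drop to single bonds, and C7-S1 drops to a single bond as well. The varied group stands on C7, an atom that gains a bond, and S1, the atom beside it, gains the other new bond.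

How high is the barrier for each member, how long are the new bonds at the transition state, and where does each reaction end? What follows is electronic energy at ωB97M-V/def2-TZVP on geometries from B3LYP-D3(BJ)/def2-SVP in the gas phase, with each barrier counted from the separated molecules, wherever nothing else is named. For the barrier itself, going from the cyclopropyl member to the 2-furyl member lowers the barrier in electronic energy above the separated molecules at ωB97M-V/def2-TZVP//B3LYP-D3(BJ)/def2-SVP in the gas phase by 1.4 kcal/mol, from 13.7 kcal/mol to 12.3 kcal/mol. Set beside that, the barrier in electronic energy above the separated molecules at B3LYP-D3(BJ)/def2-SVP in the gas phase for the cyclopropyl member, 7.3 kcal/mol, and that for the 2-furyl member, 7.2 kcal/mol, are about the same.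

Now the transition states. In each member the reacting atoms form a ring of six atoms, endo. Bond orders are Wiberg bond orders in the IAO basis, at B3LYP-D3(BJ)/def2-SVP. With that in hand, the transition state is early in both members. Start with C8-C7, the bond on the carbon that carries the varied group. The two members are about the same in the C8-C7 distance, the share of its change in bond order that C8-C7 has made and the share of its change in bond order that C5-S1 has made, all at the transition state. Which of the two new bonds has come further in the cyclopropyl case? At the transition state of the cyclopropyl member, C8-C7 is further along than C5-S1.

Next comes C5-S1, the bond one atom away from the varied group. There, C5-S1 at the transition state of the 2-furyl member, 2.60 Å, is shorter than that bond at the transition state of the cyclopropyl member, 2.68 Å.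

Where does each reaction end? The reaction energy in electronic energy between the separate, relaxed molecules of the two sides at ωB97M-V/def2-TZVP//B3LYP-D3(BJ)/def2-SVP in the gas phase for the cyclopropyl member, -32.3 kcal/mol, and that for the 2-furyl member, -31.9 kcal/mol, are about the same.

And the C5-S1 distance at the transition state: does it go along with the barrier in this pair?

In this pair the lower barrier in electronic energy above the separated molecules at ωB97M-V/def2-TZVP//B3LYP-D3(BJ)/def2-SVP in the gas phase goes with the shorter C5-S1 distance at the transition state.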